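Two bonds have to form in `[CH:3]#[N+:4][NH-:6].CC[CH:8]=[C:7](C)C>>CC[C@H:8]1[NH:6][N:4]=[CH:3][C:7]1(C)C`: C3-C7 and N6-C8. C7-C8 drops to a single bond, and C3-N4 goes from triple to double as drawn. The step drawn here, read from left to right, is a 1,3-dipolar cycloaddition of a nitrile imine to an alkene.

Partner A is `[CH:3]#[N+:4][NH-:6]`, which bears C3, N4 and N6, and partner B is `CC[CH:8]=[C:7](C)C`, which bears C7 and C8. C3 and N6 each carry one hydrogen. Closing both new bonds gives the five-membered ring of `CC[C@H:8]1[NH:6][N:4]=[CH:3][C:7]1(C)C`, with the ethyl group on C8 and both methyl groups on C7.

How close have the reacting atoms come at the saddle point? The optimised structure has C3-C7 at 2.25 Å and N6-C8 at 2.50 Å at the transition state. The finished ring has C3-C7 at 1.52 Å at the product end of the path and N6-C8 at 1.47 Å.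

The bond orders are of Wiberg's kind, in the IAO basis and the charges are IAO charges, at B3LYP-D3(BJ)/def2-SVP. How much of each new bond is present at that geometry? The calculation finds C3-C7 with a bond order of 0.27 at the transition state and N6-C8 with a bond order of 0.20. What of the bonds of the reactants? The same structure has C3-N4 with a bond order of 2.10 at the transition state, C7-C8 with a bond order of 1.60 and N4-N6 with a bond order of 1.47.

Where between the two ends does this lie? On average the two forming bonds stand at 24% of their change in bond order, and the saddle point is early. Does the path stop anywhere between them? The path has a single stage.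

Which partner gives electrons? Partner B has given up 0.03 e of charge at the transition state, and partner A has taken up 0.03 e of charge at the transition state.

Unless something else is named, barriers are counted from the separated molecules and given in free energy (low modes after Grimme, 1 atm), in the gas phase, at ωB97M-V/def2-TZVP//B3LYP-D3(BJ)/def2-SVP. What does it cost to bend each partner into the shape of the saddle point, and what comes back from their interaction? The electronic distortion energy of partner B at B3LYP-D3(BJ)/def2-SVP in the gas phase, 6.9 kcal/mol, is smaller than that of partner A, 12.4 kcal/mol. The 12.4 kcal/mol of electronic energy to distort partner A, the 6.9 kcal/mol of electronic energy to distort partner B and the electronic interaction energy of -12.1 kcal/mol between them add up to the barrier of 7.2 kcal/mol in electronic energy above the separated molecules at B3LYP-D3(BJ)/def2-SVP in the gas phase.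

How high is the climb in free energy? In the calculation the step has to cross a 23.7 kcal/mol barrier above the separated molecules, in free energy (low modes after Grimme, 1 atm) at ωB97M-V/def2-TZVP//B3LYP-D3(BJ)/def2-SVP in the gas phase.

Where does the step end? The step ends with a reaction energy of -48.5 kcal/mol between the separate, relaxed molecules of the two sides, in free energy (low modes after Grimme, 1 atm) at ωB97M-V/def2-TZVP//B3LYP-D3(BJ)/def2-SVP in the gas phase.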